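In `O1C2[CH:5]([OH:6])[CH:1]12.O=[C:8]=[O:9]>>O=[C:8]([OH:9])[CH:1]1OC1[CH:5]=[O:6]`, C5 bears a hydroxyl group, made up of O6 and H6, and one hydrogen; its neighbour C1 bears the ring oxygen and one hydrogen. The bonds that change in this step: a carbon-carbon bond forms, a hydrogen-oxygen bond forms, a carbon-carbon bond breaks, a hydrogen-oxygen bond breaks, a carbon-oxygen single bond becomes a double bond and a carbon-oxygen double bond becomes a single bond; the members of its class, steps that start from two molecules, drawn from a public data set and recomputed here, share this pattern. The sorting looks at the changing bonds and at which of them share an atom, at nothing beyond in the molecules; the members hold up to 10 non-hydrogen atoms. The alcohol is a bicyclic molecule with four ring atoms: C1, C5, the ring oxygen and one unlabelled carbon. C1 and the unlabelled carbon are bonded to each other, and this bond is the shared edge of two three-membered rings. C5 closes one of them, a ring of three carbons, and the ring oxygen closes the other, an epoxide. The partner is carbon dioxide, with C8 at its centre, doubly bonded to O9 and to a second oxygen that bears no label. C1-C8 forms between the bicycle and the central carbon of carbon dioxide, and C1-C5 breaks, which opens the ring of three carbons. O6-H6 breaks and O9-H6 forms, so H6 changes from the oxygen of the alcohol to an oxygen of carbon dioxide. C5-O6 rises to a double bond and C8-O9 drops to a single bond. At the saddle point the reacting atoms C1, C8, O9, H6, O6 and C5 form a ring of six atoms. The product is an epoxide in which C1 now bears a carboxylic acid group and the unlabelled ring carbon bears an aldehyde group. B3LYP-D3(BJ)/def2-SVP for energies, geometries and harmonic frequencies alike, ideal gases at 298.15 K and 1 atm each; in this class two molecules meet at the saddle point, and barriers count from the separated molecules. A free energy of activation holds more than the electronic barrier: the changes in zero-point energy and thermal enthalpy, and the entropy change times minus the temperature. This step's barrier goes from 20.7 kcal/mol in electronic energy to 30.6 kcal/mol in free energy: by +9.9 kcal/mol. The entropy term alone comes to +10.6 kcal/mol: at the saddle point two molecules move as one unit, and free motion has turned into vibration. Counted over 109 of the class's steps, the correction has a median of +10.8 kcal/mol; the middle four fifths reach from +9.4 kcal/mol to +12.7 kcal/mol; the step told here lies inside that range. With only the electronic barrier of a further step in hand: add 10.8 kcal/mol, keep 1.9 kcal/mol as margin; at least four of five counted steps lay inside. This step's own sum, 31.5 kcal/mol, misses the computed 30.6 kcal/mol by 0.9 kcal/mol: inside the margin.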